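What can be read off the drawing before any number is asked for? The reactant is `C/[C:9](O)=[C:8](/O)[O:1][C:4](=O)O`. C9 carries a methyl group and a hydroxyl group and is drawn with a double bond to C8. C8 carries a hydroxyl group of its own and the oxygen O1. O1 is the link to C4, a carbon that also holds a carbonyl oxygen and a hydroxyl group. The product is `C[C:9](O)([C:8](O)=[O:1])[C:4](=O)O`, one molecule. There C9 holds four single bonds, to the methyl group, to its hydroxyl group, to C8 and to C4, and both C8 and C4 are the carbons of carboxylic acid groups.

Which bonds have to change between the two drawings? C4-O1 breaks. C9-C4 forms. C9-C8 drops to a single bond, and C8-O1 rises to a double bond. The four reacting atoms C9, C8, O1 and C4 make a ring of four atoms at the transition state, so the carboxyl carbon sits between the oxygen that it is bonded to in the reactant and the carbon that it is bonded to in the product.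

What would one say of this from the structures alone? A forecaster who saw no number expected a high barrier, since it thought a shift within a four-membered ring to be an awkward one. The forecaster reasoned that the hydroxyl groups on C8 and C9 would push electron density toward C9, which is probably mistaken in part: the one on C8 does so, but the one on C9 pushes it toward C8. It reasoned further that the two other oxygens on C4 should steady the positive charge growing on the migrating carbon, so that the barrier would be brought down somewhat. For the geometry, the forecaster pictured C4-O1 as considerably stretched, and it expected C9-C4 to be a long contact still. The forecaster concluded that the breaking bond would be further along than the forming one.

The first thing to know is where the carboxyl carbon stands at the saddle point. The calculation gives C4-O1 at 1.58 Å and C9-C4 at 2.05 Å at the transition state. On the breaking bond: the forecast of 1.95 Å for C4-O1 was 0.37 Å too long. On the forming bond: the forecast of 2.15 Å for C9-C4 was 0.10 Å too long, which counts as a hit.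

A distance alone does not say how much of a bond is there, and a second yardstick is needed: bond orders are Wiberg bond orders in the IAO basis and charges are IAO charges, at B3LYP-D3(BJ)/def2-SVP on the data set's geometries. With it the calculation gives C4-O1 with a bond order of 0.65 at the transition state and C9-C4 with a bond order of 0.35. The two bonds that only change their order appear as C9-C8 with a bond order of 1.24 and C8-O1 with a bond order of 1.23. How far has each of the two main bonds come? On that count C4-O1 stands at 37% of its change in bond order, and C9-C4 stands at 37% of its change in bond order. On the comparison of the two: the blind forecast that C4-O1 would be further along than C9-C4 at the transition state stays open: the calculation does not settle it. Which side does the saddle point look like? By the same yardstick, this is an early transition state.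

Is there a positive charge on the migrating carbon? The calculation puts a charge of 0.59 e on C4 at the transition state, beside a charge of 0.02 e on C9 and a charge of -0.35 e on O1.

Only now does the height come into question, and that needs a convention: unless something else is named, an energy here is an electronic energy at B3LYP-D3/TZVP in the gas phase, and a barrier is counted from the reactant as the data set optimised it on its own. The saddle point and the energies, at B3LYP-D3/TZVP, come from the RGD1 data set, which assigned the saddle point to this reaction with a trained classifier and reports no path followed from it at a DFT level; ours, on the data set's geometries, are the bond orders and charges, at B3LYP-D3(BJ)/def2-SVP. The data set lists this step in the opposite direction: the side told here as the reactant is the one that it lists as the product, and the barrier told here is counted from the data set's own energies of the saddle point and of that side. How high is the climb? The calculation gives a barrier of 42.6 kcal/mol in electronic energy at B3LYP-D3/TZVP in the gas phase (above the reactant as the data set optimised it on its own). On the barrier: the blind forecast of 38.0 kcal/mol for the barrier in electronic energy at B3LYP-D3/TZVP in the gas phase (above the reactant as the data set optimised it on its own) was 4.6 kcal/mol too low. How do the two sides compare? The calculation gives a -26.1 kcal/mol reaction energy in electronic energy at B3LYP-D3/TZVP in the gas phase (between the molecules of the two sides, each as the data set optimised it on its own). And the way back? For that the calculation gives a 68.7 kcal/mol reverse barrier in electronic energy at B3LYP-D3/TZVP in the gas phase (above the product as the data set optimised it on its own).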